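Nothing new has to be joined in `CC(C)[C@@H]1[C@@H]([N+](=O)[O-])[C@H:9]2[CH:6]=[CH:2][C@@H:5]1[N:4]=[N:8]2>>CC(C)[C@@H]1[C@@H]([N+](=O)[O-])[CH:9]=[CH:6][CH:2]=[CH:5]1.[N:4]#[N:8]`: the two bonds to cut are C5-N4 and N8-C9, and both break in this one step. The starting material is built on a ring of six carbon atoms, with a pair of nitrogens strung across it. C5 and C9 are joined by three links: C2 and C6, doubly bonded to each other; N4 on C5 and N8 on C9, doubly bonded to each other; and two saturated ring carbons that carry no labels. Of those two, the carbon next to C5 bears an isopropyl group and the carbon next to C9 bears a nitro group. N4 and N8 leave as dinitrogen, held by a triple bond. In the carbon ring, C5-C2 rises to a double bond, C9-C6 rises to a double bond and C6-C2 drops to a single bond. C5 and C9 now each bear one hydrogen and no nitrogen. The ring left behind is a cyclohexadiene, with its two double bonds side by side.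

Of this reaction's class 49 reactions are computed by us and summarised on a card (the numbers of one class's reactions, counted together); each is, as drawn, a retro-Diels-Alder loss of dinitrogen from the bridged adduct of an azine and an alkene or allene; all of them start from the adduct of 3-methyl-1,2,4,5-tetrazine, pyridazine or a 1,2,4-triazine, and a monosubstituted alkene, an (E)-1,2-disubstituted alkene, a 1,1-disubstituted or trisubstituted alkene, or a cyclopropene; each holds 14 to 17 non-hydrogen atoms in all. All energies here are electronic, at ωB97M-V/def2-TZVP//B3LYP-D3(BJ)/def2-SVP in the gas phase, and a barrier is measured from the minimum at the reactant end of the path. Eight of ten barriers of the card lie between 9.3 kcal/mol and 12.3 kcal/mol; the median is 11.2 kcal/mol. Estimating each member by the median of all the others gives a mean absolute error of 1.3 kcal/mol, and 88% of the members come out within two kcal/mol. Made without this reaction, the estimate is 11.2 kcal/mol. This reaction's barrier from the calculation itself is 9.4 kcal/mol. Against the card's middle eight tenths this barrier lies at the span's lower edge, within 0.1 kcal/mol of that end. The estimate stands 1.8 kcal/mol too high, which is larger than the 1.3 kcal/mol that the card errs by on the mean. Of the two breaking bonds the card counts, in each reaction, the shorter and the longer; at the saddle point, the shorter breaking bond (C5-N4 here): between 1.77 Å and 1.82 Å in eight of ten of the card's reactions, 1.80 Å by the card's estimate, 1.77 Å in the calculation; the longer breaking bond (N8-C9 here): between 1.81 Å and 1.86 Å in eight of ten of the card's reactions, 1.83 Å by the card's estimate, 1.86 Å in the calculation.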